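`C[c:2]1[cH:6]o[c:5](N)[c:1]1C`

Let me start with the groups as drawn. All four reactants share one five-membered ring with a single oxygen, and that oxygen sits between C5 and C6. C5 carries an amino group. C1, next to C5, carries a methyl group. C6 carries only a hydrogen. C2 stands between C1 and C6, and C2 is the one place that varies.

I take the methyl member as my model: `C[c:2]1[cH:6]o[c:5](N)[c:1]1C>>C[C:2]1=[C:1](C)[C:5]2(N)O[CH:6]21`. What must happen? C5 and C6 are not bonded in the reactant, and C5-C6 forms across the ring. I commit to that as the one new bond. C5-C1 drops to a single bond. C1-C2 rises to a double bond. C2-C6 drops to a single bond. The oxygen keeps both its bonds. The product `CC1=C(C)C2(N)OC12` is drawn with a four-membered ring fused to a three-membered ring holding the oxygen.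

Now the members. At C2, `C[c:2]1[cH:6]o[c:5](N)[c:1]1C` has a second methyl group, `C[c:1]1[c:2](O)[cH:6]o[c:5]1N` a hydroxy group, `C[c:1]1[c:2](N)[cH:6]o[c:5]1N` an amino group and `C[c:1]1[cH:2][cH:6]o[c:5]1N` a hydrogen. C2 is bonded to C6, one end of the new bond. I sort the members by the atom attached to C2. The hydroxy and amino members put a heteroatom with lone pairs there. The methyl member puts a carbon there. The hydrogen member puts no heavy atom there at all.

The forecaster reasoned that a lone pair on C2 would push charge mainly onto C6. It reasoned that this charge would meet the oxygen lone pairs and give the reactant scant extra stabilisation. The forecaster reasoned that C6 would turn toward a saturated carbon along the path. It reasoned that the group on C2 would then conjugate with the growing double bond between C1 and C2. The forecaster expected that a stronger lone-pair donor would pull the barrier down further. The oxygen of the hydroxy group should give up its lone pair less readily than the nitrogen of the amino group. A methyl group should donate only weakly. The forecaster expected that the barriers would rise from the amino member through the hydroxy member and the methyl member to the hydrogen member.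

Before any energy, I fix the convention. What follows is electronic energy at ωB97M-V/def2-TZVP on geometries from B3LYP-D3(BJ)/def2-SVP in the gas phase wherever nothing else is named, with each barrier counted from the minimum at the reactant end of the path.

How high is each climb? The blind forecast that the barriers would rise in the order the amino member, the hydroxy member, the methyl member and the hydrogen member holds as far as the calculation tells them apart: in rising order of the barrier in electronic energy above the minimum at the reactant end of the path at ωB97M-V/def2-TZVP//B3LYP-D3(BJ)/def2-SVP in the gas phase: the hydroxy member, 75.0 kcal/mol, and the amino member, 76.0 kcal/mol, about the same; the methyl member, 85.2 kcal/mol; the hydrogen member, 88.3 kcal/mol. Across all four I note a range of 13.3 kcal/mol between the lowest and the highest value of the barrier in electronic energy above the minimum at the reactant end of the path at ωB97M-V/def2-TZVP//B3LYP-D3(BJ)/def2-SVP in the gas phase in the series.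

One quantity at a time. I start with the energy gap between the two ends of each path. In rising order of the reaction energy in electronic energy between the minima at the two ends of the path at ωB97M-V/def2-TZVP//B3LYP-D3(BJ)/def2-SVP in the gas phase: the amino member, 57.0 kcal/mol, and the hydroxy member, 57.9 kcal/mol, about the same; the methyl member, 60.9 kcal/mol; the hydrogen member, 62.6 kcal/mol.

Does the reaction energy go along with the barrier here?

Among the four members, in every pair that differs in both, the lower barrier in electronic energy above the minimum at the reactant end of the path at ωB97M-V/def2-TZVP//B3LYP-D3(BJ)/def2-SVP in the gas phase goes with the lower reaction energy between the minima at the two ends of the path.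

Then I turn to C5-C6. By bond order is meant the Wiberg bond order in the IAO basis, at B3LYP-D3(BJ)/def2-SVP. I begin with the methyl group on C2, where C5-C6 has covered 42% of the way to its product bond order at the transition state of the methyl member. I put the two heteroatom groups side by side: C5-C6 has covered 47% of the way to its product bond order at the transition state of the hydroxy member, and C5-C6 has covered 48% of the way to its product bond order at the transition state of the amino member. Two facts go with the hydrogen member: C5-C6 has covered 40% of the way to its product bond order at the transition state of the hydrogen member, and the transition state of the hydrogen member is early.

Does the share of its change that C5-C6 has made go along with the barrier here?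

Among the four members, in every pair that differs in both, the lower barrier in electronic energy above the minimum at the reactant end of the path at ωB97M-V/def2-TZVP//B3LYP-D3(BJ)/def2-SVP in the gas phase goes with the larger share of its change in bond order that C5-C6 has made at the transition state; in two further pairs the barrier differs though that share does not.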